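`Clc1ccc([N:1]=[N+:5]=[N-:2])cc1.C[CH:7]=[CH2:3]>>C[C@@H:7]1[N:2]=[N:5][N:1](c2ccc(Cl)cc2)[CH2:3]1`

`Clc1ccc([N:1]=[N+:5]=[N-:2])cc1.CO[CH:7]=[CH2:3]>>CO[C@H:7]1[N:2]=[N:5][N:1](c2ccc(Cl)cc2)[CH2:3]1`

Taken from left to right as drawn, each of the two reactions is a 1,3-dipolar cycloaddition of an azide to an alkene.

The single change between the two structures is the group on C7: a methyl group in the methyl member, a methoxy group in the methoxy member. On the left-hand side of each reaction stand two molecules, para-chlorophenyl azide and an alkene: propene in the methyl member, methyl vinyl ether in the methoxy member. In the azide, the aryl ring is attached to N1, N5 is the central nitrogen with a formal positive charge, and N2 is the terminal nitrogen with a formal negative charge. In the alkene, C3 is the methylene end and C7 the other end of the double bond. The right-hand side of each reaction is one molecule with a ring of five atoms, in the sequence N1, N5, N2, C7, C3. Two new bonds stand on that side: N1-C3 forms and N2-C7 forms. N1-N5 drops to a single bond, C3-C7 drops to a single bond, and the formal charges on N5 and N2 are gone. The methyl or methoxy group sits directly on C7, an atom whose bonds change, on both sides of the reaction; on the right-hand side C7 is a ring atom bonded to N2 and C3. In the methoxy member, the oxygen is the atom attached to C7.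

The four numbers rest on the structures optimised at B3LYP-D3(BJ)/def2-SVP; lower means further towards the negative; at 1.0 kcal/mol or less apart, two reaction energies are too close to call; gas phase and electronic energy are common to the four reaction energies; right-hand side less left-hand side, taken between the separate, relaxed molecules of the two sides: that is either member's reaction energy.

At B3LYP-D3(BJ)/def2-SVP the reaction energy of the methyl member is -29.3 kcal/mol and that of the methoxy member -26.2 kcal/mol; the difference comes to 3.1 kcal/mol, and the lower value belongs to the methyl member.

For the reaction energy at B3LYP-D3(BJ)/def2-TZVP the calculation returns -23.0 kcal/mol for the methyl member and -20.1 kcal/mol for the methoxy member: the methyl member is lower in reaction energy by 2.9 kcal/mol.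

On paper, the methoxy member's reaction forwards and the methyl member's backwards add up to an exchange, whose energy is the methoxy member's reaction energy less the methyl member's.

The methyl member's reaction energy shifts by +6.3 kcal/mol between B3LYP-D3(BJ)/def2-SVP and B3LYP-D3(BJ)/def2-TZVP; the methoxy member's shifts by +6.1 kcal/mol; the difference reads +3.1 kcal/mol at B3LYP-D3(BJ)/def2-SVP and +2.9 kcal/mol at B3LYP-D3(BJ)/def2-TZVP and so changes by 0.2 kcal/mol.

Within the class (837 counted pairs from 758 reactions), this change of level shifts a reaction energy by 6.8 kcal/mol and the difference within a pair by 0.5 kcal/mol, median sizes; in eight pairs out of ten the difference changes by at most 1.0 kcal/mol; for the 574 pairs that can be ranked at B3LYP-D3(BJ)/def2-SVP, the ranking at B3LYP-D3(BJ)/def2-TZVP is the same in 490, reversed in 1 and too close to call in 83; this pair is one of the pairs counted for the class.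

If a pair is a new one of this class, the difference at B3LYP-D3(BJ)/def2-TZVP can be put equal to the one at B3LYP-D3(BJ)/def2-SVP, a rule that is off by 1.0 kcal/mol or less eight times out of ten; the ranking is kept in 490 of 574 ranked pairs; one reaction energy alone shifts by 6.8 kcal/mol in the median, at least double the 0.5 kcal/mol of a difference; the 1.0 kcal/mol reflects how the differences scatter, not how accurate either level is.

For this pair the rule is off by 0.2 kcal/mol, a miss within the 1.0 kcal/mol that covers eight pairs in ten; the methyl member stays the lower member, at B3LYP-D3(BJ)/def2-SVP and at B3LYP-D3(BJ)/def2-TZVP.

How often such an estimate holds was counted on some computed cases of the class; for further cases it may hold less often.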